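How does this ether rearrange, in what sequence do its bonds change, and what does the step cost in energy? The reaction as drawn is `C/[CH:2]=[CH:8]\[CH2:5][O:3]/[CH:7]=[CH:4]/c1ccc(Br)cc1>>C[C@H:2]([CH:8]=[CH2:5])[C@@H:4](c1ccc(Br)cc1)[CH:7]=[O:3]`. On the left, C2 carries a methyl group and a double bond to C8, and C8 is joined to the methylene carbon C5. C5 is bonded to O3, O3 to C7, and C7 carries a double bond to C4, which bears the para-bromophenyl ring. On the right, C2 and C4 are bonded to each other, C2 still has its methyl group and C4 still has its ring. C4-C2 forms and O3-C5 breaks. C7-O3 rises to a double bond, which gives the aldehyde group, and C5-C8 rises to a double bond, which gives the terminal vinyl group. C4-C7 drops to a single bond, and so does C8-C2. The step drawn here, read from left to right, is a Claisen-type [3,3]-sigmatropic rearrangement of an allyl vinyl or allyl aryl ether, sulfide or amine.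

The forecaster expected the methyl group and the aryl ring to raise the barrier a little, since both would stand on the carbons that become bonded. The forecaster judged that conjugation with the ring would stabilise the partial charge or radical character developing at C4. The forecaster reasoned that the whole change would be concerted, and it pictured a single smooth hill with no intermediate-like shoulder. The forecaster thought that the transition state would lie roughly midway along the path. The forecaster argued that O3-C5 would run ahead of C4-C2, because the lone pair on O3 should stabilise the fragment developing around it. It inferred that conjugation at C4 would leave this sequence unchanged.

The level is B3LYP-D3(BJ)/def2-SVP in the gas phase, the energies are given in electronic energy and a barrier is counted from the minimum at the reactant end of the path, unless something else is named. For the changes in the bonds, by bond order is meant the Wiberg bond order in the IAO basis. How many stages does the path have? The blind forecast that the path would run in one stage holds: the path has a single stage. Where on that path does the transition state lie? 40% of the stretch of the path in which the bonds change lies before the transition state. The blind forecast that the transition state would be central holds: at the transition state the two forming and breaking bonds stand, on average, at 44% of their change in bond order; under 40% counts as early and over 60% as late, so it is central; the per cent of the stretch measures something else, the place on the way. How high does it stand? The calculation finds a 30.0 kcal/mol barrier in electronic energy above the minimum at the reactant end of the path at ωB97M-V/def2-TZVP//B3LYP-D3(BJ)/def2-SVP in the gas phase, and next to it stands a 24.1 kcal/mol barrier in electronic energy above the minimum at the reactant end of the path at B3LYP-D3(BJ)/def2-SVP in the gas phase. The blind forecast of 29.0 kcal/mol for the barrier in electronic energy above the minimum at the reactant end of the path at B3LYP-D3(BJ)/def2-SVP in the gas phase came out 4.9 kcal/mol too high.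

Do C4-C2 and O3-C5 change together or one after the other? The blind forecast that O3-C5 would change before C4-C2 along the path holds: along the path O3-C5 changes before C4-C2. O3-C5 is half changed at 32% of the stretch of the path in which the bonds change, and C4-C2 is half changed at 61% of that stretch.

On the bonds C4-C2 and O3-C5, at 49% of the stretch of the path in which the bonds change, the electronic energy at B3LYP-D3(BJ)/def2-SVP in the gas phase is 23.2 kcal/mol above the minimum at the reactant end of the path, with C4-C2 at 2.37 Å (bond order 0.33), O3-C5 at 2.14 Å (0.25). For the same two bonds, at 96% of that stretch the energy is 2.6 kcal/mol, with C4-C2 at 1.74 Å (bond order 0.83), O3-C5 at 2.53 Å (0.03). At 96% of that stretch the path is not yet at its end: the energy there lies 11.3 kcal/mol above the minimum at the product end of the path. The step as a whole has a -8.7 kcal/mol reaction energy in electronic energy between the minima at the two ends of the path at B3LYP-D3(BJ)/def2-SVP in the gas phase.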